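Question: for `C/[N:1]=[N+:4](\C)[N-:9]c1ccccc1.Cl[C:2]#[CH:8]>>C[N:1]1[N:4](C)[N:9](c2ccccc2)[C:2](Cl)=[CH:8]1`, how high is the barrier, how long are the two forming bonds at the transition state, and where along the path does the transition state lie?

On seeing the structures the forecaster thought that the negatively charged N9 would be the nucleophilic end of the dipole. As drawn, from left to right, this step is a 1,3-dipolar cycloaddition of an azimine to an alkyne. Partner A is `C/[N:1]=[N+:4](\C)[N-:9]c1ccccc1`, which bears N1, N4 and N9, and partner B is `[CH:8]#[C:2]Cl`, which bears C2 and C8. In partner A one methyl group stands on N1 and another on N4, N4 carries the formal positive charge, and N9 carries the formal negative charge and the phenyl group. In partner B the chlorine stands on C2 and the hydrogen on C8. Two bonds form, N1-C8 and N9-C2, so a five-membered ring closes. N1-N4, drawn double in partner A, drops to a single bond, and the triple bond between C8 and C2 is drawn double in the product.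

The forecaster reasoned that the phenyl group would spread some of the charge on N9 and leave it the better donor end. It reasoned that the neutral imine-type N1 would be the weaker end. It argued that the chlorine would polarise the triple bond and lower the empty orbital of the alkyne. The forecaster expected N9-C2 to be the shorter forming bond at the transition state and N1-C8 the longer one. For the barrier the forecaster reasoned that bending the linear alkyne and aligning the dipole would cost energy. It reasoned that the match between the high-lying donor orbital of the dipole and the lowered acceptor orbital would pay back part of that cost. The forecaster argued that the two new ring bonds should make the step strongly exothermic. It concluded that the transition state should be reactant-like and early, with both forming bonds still long.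

Now the calculation. Along the path the bonds change in one stage. The optimised saddle point has N1-C8 at 2.05 Å at the transition state. The forecast of 2.35 Å for N1-C8 was 0.30 Å too long. The second forming bond stands at N9-C2 at 2.31 Å. The forecast of 2.15 Å for N9-C2 was 0.16 Å too short. Side by side, N1-C8 at the transition state, 2.05 Å, is shorter than N9-C2, 2.31 Å.

The energies come next. Unless something else is named, an energy here is an electronic energy at ωB97M-V/def2-TZVP on geometries from B3LYP-D3(BJ)/def2-SVP in the gas phase, and a barrier is counted from the separated molecules. Between the two ends of the step the calculation places a reaction energy of -61.5 kcal/mol in electronic energy between the separate, relaxed molecules of the two sides at ωB97M-V/def2-TZVP//B3LYP-D3(BJ)/def2-SVP in the gas phase. For the saddle point itself, in the calculation, the 12.6 kcal/mol of electronic energy to distort partner A, the 12.8 kcal/mol of electronic energy to distort partner B and the electronic interaction energy of -13.7 kcal/mol between them add up to the barrier of 11.7 kcal/mol in electronic energy above the separated molecules at B3LYP-D3(BJ)/def2-SVP in the gas phase. As computed across the functionals, with the saddle point and the minima on both sides kept as optimised at B3LYP-D3(BJ)/def2-SVP, the barrier in electronic energy above the separated molecules in the gas phase comes to 11.7 kcal/mol at B3LYP-D3(BJ)/def2-SVP, 15.4 kcal/mol at B3LYP-D3(BJ)/def2-TZVP, 14.1 kcal/mol at PBE0-D3(BJ)/def2-TZVP, 16.3 kcal/mol at ωB97X-D/6-311+G(d,p) and 15.7 kcal/mol at ωB97M-V/def2-TZVP. The blind forecast of 18.0 kcal/mol for the barrier in electronic energy above the separated molecules at ωB97M-V/def2-TZVP//B3LYP-D3(BJ)/def2-SVP in the gas phase was 2.3 kcal/mol too high.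

How far have the bonds come at the saddle point? By bond order is meant the Wiberg bond order in the IAO basis, by charge the IAO charge, at B3LYP-D3(BJ)/def2-SVP. The structure there has an N1-C8 bond order of 0.38 at the transition state and an N9-C2 bond order of 0.25. N1-C8 has made 34% of its change in bond order, and N9-C2 has made 24% of its change in bond order. On average the two forming bonds stand at 29% of their change in bond order, with a synchronicity of 0.84 at the transition state. The blind forecast that the transition state would be early holds: the transition state is early.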